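`COC(=O)[N-:1]/[N+:4](C)=[N:6]/C.N#CC[C:5]#[CH:8]>>COC(=O)[N:1]1[N:4](C)[N:6](C)[CH:8]=[C:5]1CC#N`

`C/[N:6]=[N+:4](\C)[N-:1]C(=O)C(F)(F)F.N#CC[C:5]#[CH:8]>>C[N:6]1[N:4](C)[N:1](C(=O)C(F)(F)F)[C:5](CC#N)=[CH:8]1`

The two reactions shown share their class: either one, taken from left to right as drawn, is a 1,3-dipolar cycloaddition of an azimine to an alkyne.

One group is swapped between these two drawings: the methoxycarbonyl member has a methoxycarbonyl group on N1 of the azimine, and the trifluoroacetyl member has a trifluoroacetyl group on that same nitrogen. On the left-hand side of each reaction stand two separate molecules. One is the azimine, a chain of three nitrogens, N1, N4 and N6, with a formal minus charge on N1, a formal plus charge on N4 and a double bond between N4 and N6; N4 and N6 each carry a methyl group. The other is the same terminal alkyne in both reactions: C5 and C8 are joined by a triple bond, C8 carries a hydrogen, and C5 carries a methylene group with a cyano group on it. On the right-hand side stands one molecule, a five-membered ring of N1, N4, N6, C8 and C5, with no formal charges drawn. The right-hand side has two bonds that the left-hand side lacks: N6-C8 forms, and N1-C5 forms. No link between two atoms is gone outright: N6-N4 drops to a single bond, and C8-C5 drops to a double bond. The changed group sits directly on N1, one of the atoms whose bonds change, through its carbonyl carbon. On the left, N1 is the charged end of the chain; on the right, it is the ring nitrogen joined to C5.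

The four reaction energies are electronic energies, computed for the gas phase; structures are not part of the comparison: reactants and products are those optimised at B3LYP-D3(BJ)/def2-SVP for both levels; both reaction energies are defined alike: the difference between the separate, relaxed molecules of the two sides, with the left-hand side subtracted; a difference of 1.0 kcal/mol or less is too close to call; above that, the lower reaction energy is the more negative or less positive one. At B3LYP-D3(BJ)/def2-SVP, -69.7 kcal/mol is computed as the reaction energy of the methoxycarbonyl member, -68.2 kcal/mol as that of the trifluoroacetyl member; the methoxycarbonyl member's reaction energy is the lower of the two, by 1.5 kcal/mol. At B3LYP-D3(BJ)/def2-TZVP the methoxycarbonyl member shows a reaction energy of -59.7 kcal/mol, the trifluoroacetyl member one of -56.8 kcal/mol; the two differ by 2.9 kcal/mol, with the methoxycarbonyl member the lower. The difference, the trifluoroacetyl member's reaction energy less the methoxycarbonyl member's, is itself a reaction energy: that of a formal exchange, the trifluoroacetyl member's reaction run forwards and the methoxycarbonyl member's run backwards. The shifts from B3LYP-D3(BJ)/def2-SVP to B3LYP-D3(BJ)/def2-TZVP are +10.0 kcal/mol (the methoxycarbonyl member) and +11.4 kcal/mol (the trifluoroacetyl member); that takes the difference from +1.5 kcal/mol to +2.9 kcal/mol: a change of 1.4 kcal/mol. For 590 counted pairs from 390 reactions of the class, a reaction energy shifts by 9.5 kcal/mol in the median, a difference by 1.1 kcal/mol (sizes only); eight in ten differences change by 1.8 kcal/mol at most; a lower member can be named at B3LYP-D3(BJ)/def2-SVP in 463 pairs: at B3LYP-D3(BJ)/def2-TZVP the same member is lower in 425, the other in none, and the call is too close in 38; the pairs counted for the class include this pair. Looking ahead to the next pair of this class, the difference at B3LYP-D3(BJ)/def2-SVP serves as the estimate at B3LYP-D3(BJ)/def2-TZVP, to within 1.8 kcal/mol eight times out of ten; the lower member stays the lower in 425 of 463 pairs that can be ranked; one reaction energy alone shifts by 9.5 kcal/mol in the median, at least double the 1.1 kcal/mol of a difference; the accuracy of either level is not what these counts test. In this pair the difference changes by 1.4 kcal/mol, within the rule's 1.8 kcal/mol; the ranking is the same both times: the methoxycarbonyl member lies lower at B3LYP-D3(BJ)/def2-SVP and at B3LYP-D3(BJ)/def2-TZVP.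

How often such an estimate holds was counted on some computed cases of the class; for further cases it may hold less often.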